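How far along its path does the saddle point of this step lie, and does this step go with the others of its class?

Let us begin with the groups that the drawing puts on and next to the reacting atoms, in the reaction `CC[C@:4]1(c2cccc([N+](=O)[O-])c2)[CH2:1][C:3](=O)[O:7]1>>CC[C:4](c1cccc([N+](=O)[O-])c1)=[CH2:1].O=[C:3]=[O:7]`.

As drawn, from left to right, this step is a loss of carbon dioxide from a beta-lactone ([2+2] cycloreversion to an alkene).

Now take the reactant atom by atom. It holds a four-membered ring of three carbons and one oxygen. Walk round that ring: C4 is bonded to C1, C1 to C3, C3 to O7, and O7 back to C4. C4 carries the substituents. It bears an ethyl group and a benzene ring, and that benzene ring has a nitro group meta to its point of attachment. With C1 and O7 as its other two neighbours, C4 has four different groups on it and is the one stereocentre of the molecule, drawn with one configuration. C1 is a methylene group, with two hydrogens beside its two ring bonds. C3 is the carbonyl carbon: it has a double bond to an oxygen outside the ring and a single bond to O7. O7 bears nothing beyond its two ring bonds, one to C3 and one to C4.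

Pairing the atoms of the two sides gives the changes. C1-C3 breaks, and C4-O7 breaks. The two breaking bonds share no atom: C1-C3 joins the methylene carbon to the carbonyl carbon, and C4-O7 joins the ring oxygen to the carbon with the ethyl group and the nitro-bearing ring. The remaining two ring bonds stay in place and change in kind: C1-C4 rises to a double bond, and O7-C3 rises to a double bond. No bond forms between atoms that were apart in the reactant.

The ring therefore comes apart into two molecules. One holds C4 and C1. It is the alkene `[CH2:1]=[C:4](CC)c1cccc([N+](=O)[O-])c1`, with C1 as its methylene end and with the ethyl group and the nitro-bearing ring both on C4. In this product C4 has three neighbours, and the stereocentre of the reactant is gone. The other molecule holds C3, O7 and the carbonyl oxygen. It is `O=[C:3]=[O:7]`, with C3 doubly bonded to both oxygens.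

Energies are electronic, at B3LYP-D3(BJ)/def2-SVP in the gas phase, counted from the minimum at the reactant end of the path; how far a bond has come means the share made of its change in Wiberg bond order between the path's two ends.

This step's barrier is 33.3 kcal/mol and its reaction energy -13.7 kcal/mol.

The saddle point in numbers: C1-C3 1.74 Å (bond order 0.61) and C4-O7 2.21 Å (bond order 0.16).

There the two breaking bonds have come 59% of their way on the mean; in its class, 142 steps computed alike, the median is 59% and eight of ten lie between 57% and 60%: this step lies at that median.

Cut in two at their median reaction energy, -14.7 kcal/mol, these steps stand so: the more downhill half has its saddle points at a median of 59%, the other half at 59%: within a point of each other: in this class the two halves do not part; this step is of the less downhill half.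

Beside two other classes computed alike, from the most downhill on, each with its median reaction energy and the median of how far the bonds have come at its saddle points: a 1,3-dipolar cycloaddition of a nitrile oxide to an alkene, 1,461 steps: -34.6 kcal/mol, 26%; this step's class, 142 steps: -14.7 kcal/mol, 59%; a 1,3-shift of a silyl group from nitrogen to oxygen, 46 steps: +9.2 kcal/mol, 51%.

In 0 of every 100 steps of this step's class the bond that stands in C1-C3's place is further along at the saddle point than the one in C4-O7's, in 98 the other way round; in 2 the two are level or no call can be made; in this step C4-O7 is the further along.

On a next step of this step's class allow for 2 points to either side of the class's median: eight of ten or more of its steps lie within that. At the more reliable ωB97M-V/def2-TZVP the median reaction energy for the 1,3-dipolar cycloaddition of a nitrile oxide to an alkene would be about -45 kcal/mol in place of -34.6 kcal/mol.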